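`N#C[C:7]1=[CH:10][C@:4]2(c3ccccc3)[CH2:2][CH2:1][C@H:9]1[CH:3]=[CH:5]2`

Two substituents mark the reacting skeleton. A phenyl group sits on the bridgehead C4, which carries no hydrogen, and a cyano group sits on C7, next to the other bridgehead, C9, which bears one hydrogen. Three bridges join C4 and C9: the saturated pair C2 and C1, the double bond between C5 and C3, and the double bond between C10 and C7. The step as drawn is `N#C[C:7]1=[CH:10][C@:4]2(c3ccccc3)[CH2:2][CH2:1][C@H:9]1[CH:3]=[CH:5]2>>N#C[c:7]1[cH:9][cH:3][cH:5][c:4](-c2ccccc2)[cH:10]1.[CH2:1]=[CH2:2]`. The bonds C4-C2 and C9-C1 break, C1-C2 rises to a double bond, and the former bridge leaves as ethylene. The phenyl and cyano groups stay on the ring of `N#Cc1cccc(-c2ccccc2)c1`. As drawn, from left to right, this step is a retro-Diels-Alder loss of an alkene from a bicyclooctadiene to an arene.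

The forecaster reasoned that the path would run in one stage with no intermediate, passing through a single cyclic transition state. The forecaster argued that the barrier would be set by two strong carbon-carbon single bonds that had to stretch considerably. The forecaster reasoned that the phenyl group and the cyano group should lower this barrier a little by stabilising the partial radical or polarised character of the stretched bonds. The forecaster expected C4-C2 to run ahead of C9-C1, since C4 would gain from the phenyl ring as well as both vinyl bridges. The forecaster judged that a strongly exothermic step needing considerable bond stretching would have a central transition state.

For the discussion of the path, unless the sentence names something else, read every energy as electronic energy at B3LYP-D3(BJ)/def2-SVP in the gas phase and every barrier as measured from the minimum at the reactant end of the path. Throughout, the bond orders are of Wiberg's kind, in the IAO basis and the charges are IAO charges. Where does the transition state lie? The transition state is reached at 45% of the stretch of the path in which the bonds change. Turning to C4-C2 and C9-C1, 45% of the way along the stretch of the path in which the bonds change, the electronic energy at B3LYP-D3(BJ)/def2-SVP in the gas phase lies 25.7 kcal/mol above the minimum at the reactant end of the path; C4-C2 measures 2.21 Å (bond order 0.41), C9-C1 measures 1.99 Å (0.53). The blind forecast that the transition state would be central holds: the two breaking bonds have made 50% of their change in bond order at the transition state, on average: by that measure (under 40% early, over 60% late) it is central; where it lies on the way, in per cent of the stretch, is another measure.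

How high is the climb? The calculation gives a 32.9 kcal/mol barrier at ωB97M-V/def2-TZVP//B3LYP-D3(BJ)/def2-SVP in the gas phase, in electronic energy, above the minimum at the reactant end of the path. Beside it stands a 25.7 kcal/mol barrier at B3LYP-D3(BJ)/def2-SVP in the gas phase, in electronic energy, above the minimum at the reactant end of the path. The blind forecast of 34.0 kcal/mol for the barrier in electronic energy above the minimum at the reactant end of the path at B3LYP-D3(BJ)/def2-SVP in the gas phase was 8.3 kcal/mol too high.

Bond by bond, C4-C2 has made half of its change by 41% of the stretch of the path in which the bonds change, and C9-C1 has made half of its change by 48% of that stretch. As to the sequence, the blind forecast that C4-C2 would change before C9-C1 along the path has the numbers leaning in its favour: they put C4-C2 ahead, though not by enough on every measure for a firm call. The forecast that the path would run in one stage holds: along the path the bonds change in one stage.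

For C4-C2 and C9-C1, 98% of the way along the stretch of the path in which the bonds change, the electronic energy at B3LYP-D3(BJ)/def2-SVP in the gas phase lies 5.1 kcal/mol above the minimum at the reactant end of the path; C4-C2 measures 2.64 Å (bond order 0.05), C9-C1 measures 2.58 Å (0.06). The path goes on beyond the point at 98% of that stretch: the energy there is still 14.0 kcal/mol above the minimum at the product end of the path. The step comes out with a reaction energy of -8.9 kcal/mol at B3LYP-D3(BJ)/def2-SVP in the gas phase, in electronic energy, between the minima at the two ends of the path.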